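Start with the two molecules as drawn. `CO[c:8]1[cH:5][cH:6][cH:9]o1` is a five-membered ring of one oxygen and four carbons. The two carbons joined to that oxygen are C8 and C9. C8 carries a methoxy group and C9 carries a hydrogen, while C5 and C6 complete the ring, each with its own hydrogen. `N#C/[CH:2]=[CH:7]\C#N` is an alkene whose double bond joins C2 and C7. Each of these two carbons carries one cyano group and one hydrogen, and the two cyano groups stand on the same side of the double bond.

Which bonds change when the two molecules meet? The reaction is `CO[c:8]1o[cH:9][cH:6][cH:5]1.N#C/[CH:2]=[CH:7]\C#N>>CO[C@:8]12O[C@H:9]([CH:6]=[CH:5]1)[C@H:7](C#N)[C@@H:2]2C#N`. C8-C2 forms and C9-C7 forms. C2-C7 drops to a single bond, C8-C5 and C6-C9 drop to single bonds as well, and C5-C6 rises to a double bond. The reacting atoms form a ring of six atoms at the transition state.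

Where, then, is the fork? The list of bonds is the same on both paths, and the paths go by the names endo and exo. The endo path ends in `CO[C@@:8]12[CH:5]=[CH:6][C@@H:9](O1)[C@H:7](C#N)[C@@H:2]2C#N` and the exo path ends in `CO[C@@:8]12[CH:5]=[CH:6][C@@H:9](O1)[C@@H:7](C#N)[C@H:2]2C#N`. The two drawn products differ in the configuration at C2 and C7.

Which of the two should have the lower barrier? The forecaster reasoned that the endo arrangement would let the pi bonds of the cyano groups overlap weakly with the remaining pi density of the diene. It reasoned that both cyano groups would share in this at once. It thought that the small contributions would add up. The forecaster thought that the exo arrangement would turn the nitrogen lone pairs toward the ring oxygen and its lone pairs, a mild mismatch with no stabilisation. The forecaster expected that the endo transition state would lie a little below the exo one. The forecaster judged that the gap would be small but enough to count.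

Unless something else is named, an energy here is an electronic energy at ωB97M-V/def2-TZVP on geometries from B3LYP-D3(BJ)/def2-SVP in the gas phase, and a barrier is counted from the separated molecules. The blind forecast that the endo path would have the lower barrier holds: the barrier in electronic energy above the separated molecules at ωB97M-V/def2-TZVP//B3LYP-D3(BJ)/def2-SVP in the gas phase on the endo path, 11.2 kcal/mol, is lower than that on the exo path, 12.6 kcal/mol. On the size of the gap, the blind forecast of 1.2 kcal/mol for the gap by which the endo path would lie below the other, both barriers taken in electronic energy above the separated molecules at ωB97M-V/def2-TZVP//B3LYP-D3(BJ)/def2-SVP in the gas phase, came out 0.2 kcal/mol too small, which counts as a hit.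

How far has each new bond come at the saddle point of each path? By bond order is meant the Wiberg bond order in the IAO basis, by charge the IAO charge, at B3LYP-D3(BJ)/def2-SVP. On the endo path the optimised structure has 2.27 Å for C8-C2 and 1.95 Å for C9-C7 at the endo transition state. There, C9-C7 is further along than C8-C2 at the endo transition state. On the exo path the optimised structure shows 2.44 Å for C8-C2 and 1.87 Å for C9-C7 at the exo transition state. Here too, C9-C7 is further along than C8-C2 at the exo transition state. As for the position on the path, the transition state is central in both paths.

What separates the two barriers? In the calculation, the barrier in electronic energy above the separated molecules at ωB97M-V/def2-TZVP//B3LYP-D3(BJ)/def2-SVP in the gas phase of the endo path lies 1.4 kcal/mol below that of the exo path. On these energies, the endo path is favoured over the exo path, of the paths computed.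

Where do the two transition states part? One difference lies in the new bond at C8: C8-C2 at the exo transition state, 2.44 Å, is longer than that bond at the endo transition state, 2.27 Å. The other new bond differs too: C9-C7 at the exo transition state, 1.87 Å, is shorter than that bond at the endo transition state, 1.95 Å.

What of the charges on the reacting carbons? The two paths are about the same in the charge on C8, the charge on C9 and the charge on C7, all at the transition state. At C2 the calculation has C2 with a charge of -0.26 e at the endo transition state, beside C2 with a charge of -0.28 e at the exo transition state.

Then come the two products. As computed, the reaction energy in electronic energy between the separate, relaxed molecules of the two sides at ωB97M-V/def2-TZVP//B3LYP-D3(BJ)/def2-SVP in the gas phase on the endo path, -18.9 kcal/mol, is lower than that on the exo path, -15.6 kcal/mol. The energies of the geometry optimisation give a second pair of barriers: the barrier in electronic energy above the separated molecules at B3LYP-D3(BJ)/def2-SVP in the gas phase on the exo path, 9.5 kcal/mol, and that on the endo path, 9.0 kcal/mol, are about the same.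

Does the barrier go along with the C9-C7 distance at the transition state?

In this pair the lower barrier in electronic energy above the separated molecules at ωB97M-V/def2-TZVP//B3LYP-D3(BJ)/def2-SVP in the gas phase goes with the longer C9-C7 distance at the transition state.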